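What happens in this step, how far and which way is its barrier corrected, and what margin belongs on a further step of its class?

As drawn in `[H]/N=[CH:6]\[N+:3](=[C:7](C)C)[CH-:8]C>>[H]/N=[CH:6]\[CH:8](C)[N:3]=[C:7](C)C`, C6 carries a hydrogen and a doubly bonded nitrogen with its own hydrogen, C7 carries two methyl groups, and C8 carries a hydrogen and one methyl group, and all three of these carbons stand on N3. A class here gathers steps in which the same bonds change; in this step a carbon-carbon bond forms and a carbon-nitrogen bond breaks; its fellow members are steps that start from one molecule, from a public data set, recomputed here. In the steps of one class the same bonds change and the same ones share an atom; the members have at most 10 non-hydrogen atoms.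

The reactant is a single molecule, and the product is an isomer of it. Two formal charges stand on neighbouring atoms of the reactant: positive on N3, negative on C8. N3 is bonded doubly to C7 and singly to C6 and C8, and C6 is the carbon of an imine group. The new bond C8-C6 forms between the negatively charged carbon and the imine carbon. C6-N3 breaks at the positively charged nitrogen. At the saddle point C6, N3 and C8 form a three-membered ring, and C7 lies outside it. In the product, C8 is a saturated carbon bearing a hydrogen, a methyl group, C6 and N3; N3 now has two neighbours, C8 and C7, and both formal charges are gone.

One level throughout, B3LYP-D3(BJ)/def2-SVP, gas phase, geometries and harmonic frequencies included; in this class one molecule passes through the saddle point; each barrier is taken from the minimum at the reactant end of the path. Zero-point energy is what a molecule's vibrations keep at absolute zero; a barrier takes in its change from starting point to saddle point. This step's barrier: 21.4 kcal/mol in electronic energy, 20.1 kcal/mol with zero-point energy; the correction is -1.3 kcal/mol. Counted over 135 of the class's steps, the correction has a median of -1.7 kcal/mol; the middle four fifths reach from -2.8 kcal/mol to -1.0 kcal/mol; the step told here lies inside that range. An estimate for a further step of the class: its electronic barrier with 1.7 kcal/mol taken off, give or take 1.1 kcal/mol; at least four counted steps in five bear that out. What the median correction gives here, 19.7 kcal/mol, misses the computed 20.1 kcal/mol by 0.4 kcal/mol: inside the margin.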